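I start from the drawing of `CC(C)(C)O[C@H:9]([O:6][CH:8]=[CH2:4])[CH:2]=[CH2:5]`. C9 is the busy carbon. It carries a tert-butoxy group, a hydrogen, the oxygen O6 and the vinyl carbon C2. C2 is doubly bonded to the terminal methylene C5. On the other side, O6 is bound to C8, and C8 is doubly bonded to the terminal methylene C4. I have two vinyl arms, then, one hanging on C9 through carbon and one through oxygen.

Now the product, `CC(C)(C)O/[CH:9]=[CH:2]\[CH2:5][CH2:4][CH:8]=[O:6]`. C8 and O6 have become an aldehyde. C9 keeps its tert-butoxy group and is now doubly bonded to C2. C5 and C4 are two neighbouring methylene groups in a chain.

I list the changes. C4-C5 forms. O6-C9 breaks. C8-O6 rises to a double bond. C9-C2 rises to a double bond. C4-C8 drops to a single bond. C2-C5 drops to a single bond. I count the atoms involved: C4, C5, C2, C9, O6, C8. At the transition state the reacting atoms form a ring of six, and the calculation has it as a boat.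

What is open? Which of the two bonds changes first along the path, the one that forms or the one that breaks? Where on the path does the top lie? How high is it?

I need conventions before any number. For the energies, barriers are counted from the minimum at the reactant end of the path; unless something else is named they are given in electronic energy, in the gas phase, at B3LYP-D3(BJ)/def2-SVP. For the bonds, by bond order is meant the Wiberg bond order in the IAO basis.

I take the sequence as my opening question, and the computed path says that along the path O6-C9 changes before C4-C5.

Now I walk the path from the reactant end. The place to look at is the top, and there I watch two distances: the gap between the two methylene ends and the link from C9 to its departing oxygen. In the calculation, 43% into the stretch of the path in which the bonds change, the electronic energy at B3LYP-D3(BJ)/def2-SVP in the gas phase stands at 24.9 kcal/mol above the minimum at the reactant end of the path; C4-C5 is 2.53 Å long (bond order 0.24), O6-C9 is 2.08 Å long (0.28). On the location of the saddle point, the transition state comes at 43% of the stretch of the path in which the bonds change.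

I commit to the height now. The path's own top corresponds to a barrier of 24.9 kcal/mol in electronic energy above the minimum at the reactant end of the path at B3LYP-D3(BJ)/def2-SVP in the gas phase. A single-point energy on the same geometries yields a barrier of 31.5 kcal/mol in electronic energy above the minimum at the reactant end of the path at ωB97M-V/def2-TZVP//B3LYP-D3(BJ)/def2-SVP in the gas phase.

I move on toward the product end. What remains of the old carbon-oxygen link on that side of the top, and how do the two methylene carbons stand to each other there? The same two distances and their bond orders are what I read again. On the product side, 76% into the stretch of the path in which the bonds change, the electronic energy at B3LYP-D3(BJ)/def2-SVP in the gas phase stands at 14.1 kcal/mol above the minimum at the reactant end of the path; C4-C5 is 2.05 Å long (bond order 0.67), O6-C9 is 2.39 Å long (0.06).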